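I start with the drawing: `c1ccc([N+:4](=[CH2:8])[O-:5])cc1.C[C:9]([N+](=O)[O-])=[CH2:6]>>C[C@:9]1([N+](=O)[O-])[CH2:8][N:4](c2ccccc2)[O:5][CH2:6]1`. N4 carries a phenyl ring, the methylene carbon C8 and O5. C9 carries a methyl group and a nitro group. C6 is a methylene end, and its one heavy neighbour is C9. As drawn, from left to right, this step is a 1,3-dipolar cycloaddition of a nitrone to an alkene.

I fix one term here: by bond order is meant the Wiberg bond order in the IAO basis.

Now I read the bonds off the two sides. Two bonds form: C8-C9 and O5-C6. C8-N4 drops to a single bond. C9-C6 drops to a single bond. In the product, N4, O5, C6, C9 and C8 make a ring of five atoms. C9 now bears the methyl group, the nitro group, C8 and C6. N4 bears the phenyl ring, C8 and O5. O5 stands between N4 and C6. In the reactant, N4 has a positive formal charge and O5 a negative one. In the product, both formal charges are gone. The transition state on this path is endo, with the nitro group as the reference group.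

Three things are open for me: the place of the transition state, its height, and the energy of the whole step. I walk the path from the reactant end. What follows is electronic energy at B3LYP-D3(BJ)/def2-SVP in the gas phase, with each barrier counted from the complex of the two partners, wherever nothing else is named.

My eye goes to the two pairs of atoms that must join, C8 with C9 and O5 with C6. 1% into the stretch of the path in which the bonds change, the electronic energy at B3LYP-D3(BJ)/def2-SVP in the gas phase stands at 1.7 kcal/mol above the complex of the two partners; C8-C9 is 2.76 Å long (bond order 0.05), O5-C6 is 2.43 Å long (0.10).

Where does the transition state lie? The transition state is reached at 47% of the stretch of the path in which the bonds change.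

How long are C8-C9 and O5-C6 at that point? 47% into the stretch of the path in which the bonds change, the electronic energy at B3LYP-D3(BJ)/def2-SVP in the gas phase stands at 7.8 kcal/mol above the complex of the two partners; C8-C9 is 2.27 Å long (bond order 0.31), O5-C6 is 1.98 Å long (0.42).

How high is this saddle point? The computed climb comes out as a 7.8 kcal/mol barrier at B3LYP-D3(BJ)/def2-SVP in the gas phase, in electronic energy, above the complex of the two partners. Beside it stands an 11.0 kcal/mol barrier at ωB97M-V/def2-TZVP//B3LYP-D3(BJ)/def2-SVP in the gas phase, in electronic energy, above the complex of the two partners.

Is this transition state early or late? Early or late is judged here by the bond orders: on average the two forming bonds have come 36% of their way at the transition state (early under 40%, late over 60%), which makes it early; the place on the way, in per cent of the stretch, is a second measure.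

I note the shape of the profile as well. The path runs in one stage.

What do C8-C9 and O5-C6 look like at the close of the stretch? 100% into the stretch of the path in which the bonds change, the electronic energy at B3LYP-D3(BJ)/def2-SVP in the gas phase stands at 21.2 kcal/mol below the complex of the two partners; C8-C9 is 1.65 Å long (bond order 0.89), O5-C6 is 1.48 Å long (0.92).

The path goes on beyond the point at 100% of that stretch: the energy there is still 4.3 kcal/mol above the minimum at the product end of the path. For the whole step the calculation finds a -25.5 kcal/mol reaction energy at B3LYP-D3(BJ)/def2-SVP in the gas phase, in electronic energy, between the minima at the two ends of the path.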